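Look at the two molecules in front of you, the diene `C=C/C=C/OC` and the six-membered ring `O=C1C=CC(=O)C(Br)=C1`. What sits on the reacting atoms? Follow the labels in `CO/[CH:3]=[CH:2]/[CH:7]=[CH2:4].O=C1C=CC(=O)[CH:9]=[C:8]1Br>>CO[C@@H:3]1[CH:2]=[CH:7][CH2:4][C@:8]2(Br)C(=O)C=CC(=O)[C@H:9]12`. The methoxy group hangs on C3, at one end of the diene, and C4 at the other end is a methylene end. In the ring, C8 carries the bromine and C9 carries a hydrogen, and each of these two atoms stands next to a ketone carbonyl carbon.

What has to happen to these atoms? Two bonds form: C4-C8 is a new bond, and C3-C9 is a new bond. C8-C9 drops to a single bond, C2-C3 drops to a single bond, C4-C7 drops to a single bond, and C7-C2 rises to a double bond. At the saddle point the reacting atoms form a ring of six atoms, and the shape is endo. The saddle point and the minima on both sides were optimised at B3LYP-D3(BJ)/def2-SVP, and every other level in this case is a single point on those geometries.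

So what is open? How high is the barrier at each level? What reaction energy does each level give? And how far does each single point stand from the level of the geometries?

The level is B3LYP-D3(BJ)/def2-SVP in the gas phase and the energies are given in electronic energy, unless something else is named; a barrier is counted from the separated molecules. You start with the barrier, and the calculation gives a 4.5 kcal/mol barrier in electronic energy above the separated molecules at B3LYP-D3(BJ)/def2-SVP in the gas phase. Now the single points, one functional after the other. The first brings you to an 18.4 kcal/mol barrier in electronic energy above the separated molecules at B3LYP/6-31G(d)//B3LYP-D3(BJ)/def2-SVP in the gas phase. The second brings you to a 7.5 kcal/mol barrier in electronic energy above the separated molecules at M06-2X/6-31G(d)//B3LYP-D3(BJ)/def2-SVP in the gas phase.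

What about the far side of the step? The product has two six-membered rings sharing the atoms C8 and C9, with the bromine on C8 and the methoxy group on C3. For this change you write down a -39.2 kcal/mol reaction energy in electronic energy between the separate, relaxed molecules of the two sides at B3LYP-D3(BJ)/def2-SVP in the gas phase. The first single point supplies a -25.5 kcal/mol reaction energy in electronic energy between the separate, relaxed molecules of the two sides at B3LYP/6-31G(d)//B3LYP-D3(BJ)/def2-SVP in the gas phase. The second supplies a -44.1 kcal/mol reaction energy in electronic energy between the separate, relaxed molecules of the two sides at M06-2X/6-31G(d)//B3LYP-D3(BJ)/def2-SVP in the gas phase.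

Now go back to the barrier, and take each single point in the same order. How large is the shift, and which way does it go? In electronic energy in the gas phase, the change from B3LYP-D3(BJ)/def2-SVP to B3LYP/6-31G(d)//B3LYP-D3(BJ)/def2-SVP raises the barrier, counted from the separated molecules, by 13.9 kcal/mol. For the second single point, in electronic energy in the gas phase, the change from B3LYP-D3(BJ)/def2-SVP to M06-2X/6-31G(d)//B3LYP-D3(BJ)/def2-SVP raises the barrier, counted from the separated molecules, by 3.0 kcal/mol.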